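`N#Cc1cccc(/[CH:7]=[CH:2]/[CH2:5][O:9][C:4](C(F)(F)F)=[NH:8])c1`

Take two bonds in this step, N8-C7, which has to be made, and O9-C5, which has to be broken: `N#Cc1cccc(/[CH:7]=[CH:2]/[CH2:5][O:9][C:4](C(F)(F)F)=[NH:8])c1>>N#Cc1cccc([C@@H:7]([CH:2]=[CH2:5])[NH:8][C:4](C(F)(F)F)=[O:9])c1`. What else changes in the drawing? Look at C4, which keeps its trifluoromethyl group throughout. N8-C4 drops to a single bond, and C4-O9 rises to a double bond. Now look at the chain. C2-C7 drops to a single bond, and C5-C2 rises to a double bond. C7 keeps its ring with the cyano group and ends up bearing the nitrogen. The step drawn here, read from left to right, is a [3,3]-sigmatropic rearrangement of an allylic imidate to an amide (the Overman type).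

Where do you find the saddle point? The calculation located it, along with the minima on both sides, at B3LYP-D3(BJ)/def2-SVP. There the reacting atoms form a ring of six atoms, in a chair. Every other level you meet today is a single point on those geometries. So you have two open questions. How far does the barrier differ from level to level on these structures? And how far does the reaction energy differ?

Before any number, one convention: unless the sentence names something else, read every energy as electronic energy at B3LYP-D3(BJ)/def2-SVP in the gas phase and every barrier as measured from the reactant at its lowest located minimum.

Let us take the shifts now, one functional after another and one basis set after another. With the functional kept and the basis set changed, set against B3LYP-D3(BJ)/def2-SVP, B3LYP-D3(BJ)/def2-TZVP//B3LYP-D3(BJ)/def2-SVP lowers the barrier, counted from the reactant at its lowest located minimum, by 1.7 kcal/mol; both barriers are in electronic energy in the gas phase. Now put a different functional on the basis set of the geometry: set against B3LYP-D3(BJ)/def2-SVP, ωB97X-D/def2-SVP//B3LYP-D3(BJ)/def2-SVP raises the barrier, counted from the reactant at its lowest located minimum, by 7.2 kcal/mol; both barriers are in electronic energy in the gas phase. Keep that functional and change the basis set, and set against B3LYP-D3(BJ)/def2-SVP, ωB97X-D/def2-TZVP//B3LYP-D3(BJ)/def2-SVP raises the barrier, counted from the reactant at its lowest located minimum, by 5.5 kcal/mol; both barriers are in electronic energy in the gas phase. With a third basis set on that functional, set against B3LYP-D3(BJ)/def2-SVP, ωB97X-D/6-311+G(d,p)//B3LYP-D3(BJ)/def2-SVP raises the barrier, counted from the reactant at its lowest located minimum, by 3.8 kcal/mol; both barriers are in electronic energy in the gas phase. The last case puts another functional on that third basis set: set against B3LYP-D3(BJ)/def2-SVP, M06-2X/6-311+G(d,p)//B3LYP-D3(BJ)/def2-SVP raises the barrier, counted from the reactant at its lowest located minimum, by 6.3 kcal/mol; both barriers are in electronic energy in the gas phase.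

And the barriers themselves? Take them in the same order, and begin from the level of the geometry. You start with a 32.0 kcal/mol barrier in electronic energy above the reactant at its lowest located minimum at B3LYP-D3(BJ)/def2-SVP in the gas phase. The next entry is a 30.3 kcal/mol barrier in electronic energy above the reactant at its lowest located minimum at B3LYP-D3(BJ)/def2-TZVP//B3LYP-D3(BJ)/def2-SVP in the gas phase. Then you have a 39.2 kcal/mol barrier in electronic energy above the reactant at its lowest located minimum at ωB97X-D/def2-SVP//B3LYP-D3(BJ)/def2-SVP in the gas phase. After that comes a 37.5 kcal/mol barrier in electronic energy above the reactant at its lowest located minimum at ωB97X-D/def2-TZVP//B3LYP-D3(BJ)/def2-SVP in the gas phase. The calculation also gives a 35.8 kcal/mol barrier in electronic energy above the reactant at its lowest located minimum at ωB97X-D/6-311+G(d,p)//B3LYP-D3(BJ)/def2-SVP in the gas phase. The series closes with a 38.3 kcal/mol barrier in electronic energy above the reactant at its lowest located minimum at M06-2X/6-311+G(d,p)//B3LYP-D3(BJ)/def2-SVP in the gas phase.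

What about the second question? Keep the same order for the reaction energies. You start with a reaction energy of -14.7 kcal/mol in electronic energy between the reactant and the product, each at its lowest located minimum at B3LYP-D3(BJ)/def2-SVP in the gas phase. The next entry is a reaction energy of -13.1 kcal/mol in electronic energy between the reactant and the product, each at its lowest located minimum at B3LYP-D3(BJ)/def2-TZVP//B3LYP-D3(BJ)/def2-SVP in the gas phase. Then you have a reaction energy of -16.6 kcal/mol in electronic energy between the reactant and the product, each at its lowest located minimum at ωB97X-D/def2-SVP//B3LYP-D3(BJ)/def2-SVP in the gas phase. After that comes a reaction energy of -14.7 kcal/mol in electronic energy between the reactant and the product, each at its lowest located minimum at ωB97X-D/def2-TZVP//B3LYP-D3(BJ)/def2-SVP in the gas phase. The calculation also gives a reaction energy of -16.1 kcal/mol in electronic energy between the reactant and the product, each at its lowest located minimum at ωB97X-D/6-311+G(d,p)//B3LYP-D3(BJ)/def2-SVP in the gas phase. The series closes with a reaction energy of -12.9 kcal/mol in electronic energy between the reactant and the product, each at its lowest located minimum at M06-2X/6-311+G(d,p)//B3LYP-D3(BJ)/def2-SVP in the gas phase.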